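`C[Se@:8]([CH2:5][C:1](C1CC1)=[CH2:3])=[O:6]`

The ring of atoms in which the bonds change has five members, O6, Se8, C5, C1 and C3, and it can be traced in the drawn step, `C[Se@:8]([CH2:5][C:1](C1CC1)=[CH2:3])=[O:6]>>C[Se:8][O:6][CH2:3][C:1](C1CC1)=[CH2:5]`. In the reactant, Se8 carries a methyl group, O6 and the methylene carbon C5. C5 is joined to C1, which bears a cyclopropane ring and the double bond to the methylene end C3. Across the ring, C3-O6 forms and C5-Se8 breaks. C1-C5 rises to a double bond, C3-C1 drops to a single bond, and Se8-O6 drops to a single bond. The step drawn here, read from left to right, is a [2,3]-sigmatropic rearrangement of an allylic sulfoxide or selenoxide (the Mislow-Evans type).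

How high is the barrier of this step? From which point is it counted, and what becomes of the number when the level of theory is exchanged on the same structures? For the energies that follow, the level is ωB97M-V/def2-TZVP//B3LYP-D3(BJ)/def2-SVP in the gas phase, the energies are given in electronic energy and a barrier is counted from the reactant at its lowest located minimum, unless something else is named. The calculation arrives at a 20.2 kcal/mol barrier at ωB97M-V/def2-TZVP//B3LYP-D3(BJ)/def2-SVP in the gas phase, in electronic energy, above the reactant at its lowest located minimum.

The path traced from the saddle point ends on the reactant side at a minimum, and this is a starting point of its own. Counted from there, the same saddle point stands at an 18.5 kcal/mol barrier at ωB97M-V/def2-TZVP//B3LYP-D3(BJ)/def2-SVP in the gas phase, in electronic energy, above the minimum at the reactant end of the path.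

Next comes the level of theory: level after level on the same structures (the saddle point and the minima on both sides, from B3LYP-D3(BJ)/def2-SVP), the barrier in electronic energy above the reactant at its lowest located minimum in the gas phase reads 12.8 kcal/mol at B3LYP-D3(BJ)/def2-SVP, 12.9 kcal/mol at B3LYP-D3(BJ)/6-31G(d), 14.7 kcal/mol at B3LYP-D3(BJ)/def2-TZVP, 21.5 kcal/mol at ωB97X-D/def2-TZVP and 20.2 kcal/mol at ωB97M-V/def2-TZVP. The geometry's own level serves as the reference for each shift. With the first alternative, from B3LYP-D3(BJ)/def2-SVP to B3LYP-D3(BJ)/6-31G(d)//B3LYP-D3(BJ)/def2-SVP the barrier, counted from the reactant at its lowest located minimum, moves by 0.1 kcal/mol: the two values count as about the same; both barriers are in electronic energy in the gas phase. Within the same functional, from B3LYP-D3(BJ)/def2-SVP to B3LYP-D3(BJ)/def2-TZVP//B3LYP-D3(BJ)/def2-SVP the barrier, counted from the reactant at its lowest located minimum, rises by 1.9 kcal/mol; both barriers are in electronic energy in the gas phase. Turning to another functional, from B3LYP-D3(BJ)/def2-SVP to ωB97X-D/def2-TZVP//B3LYP-D3(BJ)/def2-SVP the barrier, counted from the reactant at its lowest located minimum, rises by 8.7 kcal/mol; both barriers are in electronic energy in the gas phase.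

The step leads to the structure on the right of the drawing, in which O6 bridges C3 and Se8 and the double bond lies between C1 and C5. The step shows a reaction energy of -19.0 kcal/mol at B3LYP-D3(BJ)/def2-SVP in the gas phase, in electronic energy, between the minima at the two ends of the path. It also shows a reaction energy of -14.6 kcal/mol at ωB97M-V/def2-TZVP//B3LYP-D3(BJ)/def2-SVP in the gas phase, in electronic energy, between the minima at the two ends of the path.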